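How far along its path does the saddle point of this step lie, and does the step stand with the others of its class?

Let us take it slowly. Begin at the reactant end of the path, before any bond has started to change: there stand the two partners, `C/N=[N+](\C)[N-]C(C)=O` and `C#CC(F)F`. Drawn from end to end, with labels on the reacting atoms, the step is `CC(=O)[N-:1]/[N+:2](C)=[N:3]/C.FC(F)[C:9]#[CH:7]>>CC(=O)[N:1]1[N:2](C)[N:3](C)[CH:7]=[C:9]1C(F)F`. The step drawn here, read from left to right, is a 1,3-dipolar cycloaddition of an azimine to an alkyne.

Look at the azimine atom by atom. It is a chain of three nitrogens, N1, N2 and N3. N1 stands at one end, carries the formal negative charge and bears an acetyl group, so a carbonyl carbon sits directly on this reacting atom. N2 stands in the middle, carries the formal positive charge and bears a methyl group. N3 stands at the other end, is joined to N2 by a double bond and bears a methyl group of its own.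

Now the alkyne. Its triple bond runs between C7 and C9. C7 is the terminal carbon and bears a hydrogen. C9 bears a difluoromethyl group, so the carbon that holds the two fluorines sits directly on this reacting atom, and the fluorines themselves stand one atom away from it.

Next, read across the arrow and see which atoms have met. The two ends of the nitrogen chain have joined the two ends of the triple bond. N3-C7 forms, linking the methyl-bearing end of the chain to the terminal carbon. N1-C9 forms, linking the acetyl-bearing nitrogen to the carbon with the difluoromethyl group. No bond breaks as drawn. N3-N2 drops to a single bond, and C7-C9 drops to a double bond. The formal charges of the azimine are gone from the drawn product, and N1, N2, N3, C7 and C9 now make up a five-membered ring, `CC(=O)[N:1]1[C:9](C(F)F)=[CH:7][N:3](C)[N:2]1C`. Each ring atom keeps what it brought: the acetyl group on N1, a methyl group on each of N2 and N3, the hydrogen on C7 and the difluoromethyl group on C9.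

The question, then, is how far N3-C7 and N1-C9 have come at the saddle point.

Counted from the complex of the two partners, the energies are electronic, at B3LYP-D3(BJ)/def2-SVP in the gas phase; how far a bond has come is measured by the share made of its change in Wiberg bond order from end to end of the path. This step's barrier is 15.3 kcal/mol and its reaction energy -55.6 kcal/mol. At the saddle point N3-C7 measures 2.01 Å (bond order 0.40) and N1-C9 measures 2.27 Å (bond order 0.26). The 158 steps of its class, computed alike, have a median of 30% for how far the two forming bonds have come at the saddle point, and eight of ten lie between 28% and 32%; here it is 31% on the mean: this step lies at the upper edge of that span, within a point of its end. Of these steps the half with a reaction energy of -51.5 kcal/mol or under has its saddle points at a median of 29%, the other half at 30%: within a point of each other: in this class the two halves do not part; this step is of the more downhill half. The 87 classes computed alike, cut in three by their median reaction energies: in the most downhill third (-107.9 kcal/mol to -31.5 kcal/mol) the classes' saddle points lie at a median of 27%, in the middle third at 39%, in the third at the uphill end (-9.5 kcal/mol to +39.7 kcal/mol) at 51%; this step's class, at -51.5 kcal/mol, is of the first third; for related steps textbooks know this direction, the more downhill the earlier the saddle point, as the Hammond postulate. Eight of ten or more of the steps of this step's class keep within 2 points of its median; allow for as much on a next step of the class.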